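In `C[C:2]#[N+:7][C-:8](c1ccc(Br)cc1)[CH:3]=[CH2:6]>>C[C:2]1=[N:7][C:8](c2ccc(Br)cc2)=[CH:3][CH2:6]1` one bond has to be made, C2-C6, and none has to be broken outright. Along the chain that closes, C3-C6 drops to a single bond, C8-C3 rises to a double bond, and C2-N7 drops from a triple to a double bond. The reactant is an open-chain molecule with a pair of opposite formal charges, and its five reacting atoms run in the sequence C2, N7, C8, C3, C6. C2 carries a methyl group and is triply bonded to N7, which bears the positive charge. N7 is singly bonded to C8, which bears the negative charge. C8 carries a phenyl ring with bromine in the para position, and its third neighbour is C3. C3 has one hydrogen and, with C6, makes up a vinyl group whose end carbon C6 has two hydrogens. The product is an uncharged molecule with a five-membered ring of one nitrogen and four carbons. In it C6 is a methylene carbon between C2 and C3. This reaction's class has a card (a summary in numbers, counted over reactions of one class), which rests on 42 reactions of our own computing; each is, as drawn, a 1,5-electrocyclisation of a C-vinyl nitrile ylide; without exception they start from a C-vinyl nitrile ylide with methyl on the nitrile carbon and a second group on the carbanion carbon. Electronic energies throughout, at ωB97M-V/def2-TZVP//B3LYP-D3(BJ)/def2-SVP in the gas phase; barriers are measured from the minimum at the reactant end of the path. On the card the middle eight tenths of the barriers run from 7.8 kcal/mol to 9.3 kcal/mol, around a median of 8.9 kcal/mol. With each member left out in turn, the median of the others misses its barrier by 0.4 kcal/mol on the mean and comes within two kcal/mol for 98% of them. The other members' median gives this reaction 8.9 kcal/mol. Calculated, this reaction's barrier is 8.9 kcal/mol. Held against the range that eight in ten of the card's barriers fill, this barrier lies inside it. The estimate came out exactly right, to the tenth; the card's mean error is 0.4 kcal/mol. At the saddle point, for C2-C6 eight of ten of the card's reactions have 2.41 Å to 2.47 Å, the card estimates 2.43 Å, and the calculation gives 2.42 Å.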